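A: How high is the barrier for the ring turn in these compounds?

B: Look at the drawings before any figure. Here is `Cc1ccc(C(=O)n2c[c:5]([CH3:7])[n:6](-[c:8]3[c:9]([Cl:2])ccc[cH:10]3)[c:4]2=[S:3])cc1`, case A: a benzene ring carrying chlorine sits on N6 of a five-membered ring, whose other nitrogen holds a benzoyl group with a methyl group at its far end.

A: Here is `CCC(=O)N1CCC[C@@H](n2c3nc(Nc4ccc(N5CCN(C)CC5)c(C)c4)ncc3[c:15](C)[c:13](-[c:16]3[c:11]([Cl:18])ccc(F)[cH:12]3)[c:14]2=[O:17])C1`, case B: a benzene ring carrying chlorine, with a fluorine further round, sits on C13 of a six-membered ring fused to a pyrimidine ring.

B: Alike, then: a benzene ring joined directly to a heterocycle. Different: N6-C8 starts from a ring nitrogen and C16-C13 from a ring carbon, and the heterocycle has five atoms in case A, six in case B.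

A: The step, each time, is the passage of two linked aromatic rings through one plane.

B: The figures have one origin. Behind both geometries and energies stands a neural network potential named OrbMol v2.

A: What sits beside the axis of case A?

B: Of the four atoms beside the axis of case A, C9 bears a chlorine, C10 bears a hydrogen, C5 bears a methyl group and C4 bears a sulfur substituent.

A: How do those atoms pair up in passing?

B: At the saddle point C5 of case A faces C10 and C4 faces C9. Where C5 of case A passes C10, H7···H10 closes to 1.91 Å at the transition state. Where C4 of case A passes C9, S3···Cl2 closes to 3.07 Å at the transition state.

A: How far does the ring turn?

B: The twist about N6-C8 of case A goes from about 90° in the form it leaves to 13° in the transition state and to about 80° in the form it reaches. At the transition state the dihedral angle C5-N6-C8-C9 of case A comes to 177°.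

A: And the bonds and angles at the axis?

B: In the form it leaves N6-C8 of case A is 1.42 Å, at the transition state 1.43 Å, in the form it reaches 1.42 Å. The angle N6-C8-C9 of case A reads 130° at the saddle, against 120° in the form it leaves and 120° in the form it reaches.

A: Now the energy.

B: Values are gas-phase electronic energy, measured from the first minimum. The path crosses a saddle point 36.9 kcal/mol above the start for case A. One starting conformer of each molecule was followed.

A: And the two ends?

B: End minus start of case A is 0.3 kcal/mol, too little to call one the lower.

A: What sits beside the other axis?

B: Of the four atoms beside the axis of case B, C15 bears a methyl group, C14 bears a carbonyl oxygen, C11 bears a chlorine and C12 bears a hydrogen.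

A: And the passing?

B: At the saddle point C11 of case B faces C14 and C12 faces C15. Where C11 of case B passes C14, the nearest approach is Cl18···O17 at 2.73 Å. The twist of one ring against the other of case B is about 80° in the form it leaves, 8° at the saddle and about 85° in the form it reaches.

A: And its summit?

B: The path tops out at a saddle point 28.9 kcal/mol above the start for case B. End minus start of case B is 0.0 kcal/mol, too little to call one the lower.

A: Is that the whole search?

B: Each molecule has one located transition state here, and more may exist.

A: What stands behind those energies?

B: The potential was built to copy ωB97M-V with def2-TZVPD.

A: Set the pair side by side.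

B: Case A has the higher barrier, 8.0 kcal/mol above that of case B.

A: The axes also sit in different ring frames.

B: These are different molecules, so a gap in barrier need not come from the axis alone.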